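Let us start with what the two drawings put on the board. In `C/[N+:9]([CH2-:3])=[CH:7]/C` the nitrogen N9 carries a positive charge and its own methyl group, and it has two carbon neighbours that take part. C3 is a bare methylene with the formal negative charge. C7 bears one hydrogen and a methyl group, and it is double-bonded to N9. In `COC[C:6]#[CH:8]` we see a triple bond between C6 and C8. C8 carries only its hydrogen, and C6 carries the methoxymethyl group. Each partner thus has one end with a substituent and one end without.

Now we draw the fork. Two new carbon-carbon bonds must form, and there are two ways to pair the ends. One way is `C/[N+:9]([CH2-:3])=[CH:7]/C.COC[C:6]#[CH:8]>>COC[C:6]1=[CH:8][C@H:7](C)[N:9](C)[CH2:3]1`: C7 meets C8 and C3 meets C6, and we call this path substituted carbon at unsubstituted carbon. The other way is `C/[N+:9]([CH2-:3])=[CH:7]/C.COC[C:6]#[CH:8]>>COC[C:6]1=[CH:8][CH2:3][N:9](C)[C@@H:7]1C`: C7 meets C6 and C3 meets C8, and we call this path substituted carbon at substituted carbon. Both products, `COC[C:6]1=[CH:8][C@H:7](C)[N:9](C)[CH2:3]1` and `COC[C:6]1=[CH:8][CH2:3][N:9](C)[C@@H:7]1C`, hold a five-membered ring with N9 in it. In each, C7-N9 drops to a single bond, and the link between C6 and C8 is drawn as a double bond. In one ring C7 lies next to C8, and in the other it lies next to C6.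

What would one expect from these drawings alone? The forecaster reasoned that the methyl group on C7 and the methoxymethyl group on C6 would be pushed toward each other when those two carbons meet. It reasoned that the other pairing would set each substituted carbon against an unsubstituted one. The forecaster thought that the methyl group would raise the share of C7 in the occupied frontier orbital of the ylide, which is probably mistaken, as a donor methyl tends to shift that orbital toward the far carbon, C3. It reasoned that the methoxymethyl group would place the larger coefficient of the empty orbital on C8. From these premises the forecaster expected that the best overlap would join C7 to C8 and C3 to C6. The forecaster expected that the substituted carbon at unsubstituted carbon path would have the lower barrier.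

What follows is electronic energy at ωB97M-V/def2-TZVP on geometries from B3LYP-D3(BJ)/def2-SVP in the gas phase, with each barrier counted from the separated molecules, wherever nothing else is named. On the two barriers, the blind forecast that the substituted carbon at unsubstituted carbon path would have the lower barrier does not hold: the barrier in electronic energy above the separated molecules at ωB97M-V/def2-TZVP//B3LYP-D3(BJ)/def2-SVP in the gas phase on the substituted carbon at unsubstituted carbon path, -0.2 kcal/mol, and that on the substituted carbon at substituted carbon path, -0.5 kcal/mol, are about the same.

Now we walk each path to its saddle point. For the atoms and bonds we look at next, the charges are IAO charges and the bond orders are of Wiberg's kind, in the IAO basis, at B3LYP-D3(BJ)/def2-SVP. At the transition state of either path the reacting atoms form a ring of five atoms. Take the pairing of C7 with C8. Here the optimised structure has lengths of 2.47 Å for C7-C8 and 2.53 Å for C3-C6 at the transition state of the substituted carbon at unsubstituted carbon path. How far has each forming bond come? At the transition state of the substituted carbon at unsubstituted carbon path, C7-C8 and C3-C6 are about equally far along.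

Now the pairing of C7 with C6. The saddle point on this path has lengths of 2.52 Å for C7-C6 and 2.47 Å for C3-C8 at the transition state of the substituted carbon at substituted carbon path. We put the same question to this path. C3-C8 and C7-C6 are about equally far along at the transition state of the substituted carbon at substituted carbon path.

With both structures on the board, we set the two barriers next to each other. The barrier in electronic energy above the separated molecules at ωB97M-V/def2-TZVP//B3LYP-D3(BJ)/def2-SVP in the gas phase of the substituted carbon at substituted carbon path and that of the substituted carbon at unsubstituted carbon path lie 0.3 kcal/mol apart, which counts as about the same. The substituted carbon at substituted carbon path and the substituted carbon at unsubstituted carbon path lie too close to name a winner.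

What can we look at to set the two saddle points side by side? Where do they stand on their paths? The transition state is early in both paths. Another question is charge, and we begin with the methyl-bearing carbon: the charge on C7 at the transition state of the substituted carbon at unsubstituted carbon path, -0.12 e, and that at the transition state of the substituted carbon at substituted carbon path, -0.14 e, are about the same. At the methylene carbon the calculation has -0.33 e on C3 at the transition state of the substituted carbon at unsubstituted carbon path, and the rival path has -0.31 e on C3 at the transition state of the substituted carbon at substituted carbon path. The two alkyne carbons come next. On the substituted carbon at unsubstituted carbon path the saddle point carries -0.27 e on C8 at the transition state of the substituted carbon at unsubstituted carbon path and -0.09 e on C6. On the substituted carbon at substituted carbon path it carries -0.26 e on C8 at the transition state of the substituted carbon at substituted carbon path and -0.10 e on C6.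

Now the two rings themselves: the reaction energy in electronic energy between the separate, relaxed molecules of the two sides at ωB97M-V/def2-TZVP//B3LYP-D3(BJ)/def2-SVP in the gas phase on the substituted carbon at unsubstituted carbon path, -86.3 kcal/mol, and that on the substituted carbon at substituted carbon path, -86.1 kcal/mol, are about the same. One more line goes on the board for the same two paths: the barrier in electronic energy above the separated molecules at B3LYP-D3(BJ)/def2-SVP in the gas phase on the substituted carbon at unsubstituted carbon path, -2.8 kcal/mol, and that on the substituted carbon at substituted carbon path, -3.1 kcal/mol, are about the same.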